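Bonds to account for in `c1ccc([C:7](/[CH:9]=[CH:1]/COC[CH:2]=[CH2:5])=[CH2:6])nc1>>c1ccc([C:7]2=[CH:9][C@@H:1]3COC[C@@H:2]3[CH2:5][CH2:6]2)nc1`: C1-C2, C6-C5, C9-C7, C1-C9, C7-C6 and C2-C5. The step drawn here, read from left to right, is an intramolecular Diels-Alder reaction.

The reactant is one open-chain molecule, and both reacting parts sit inside it. The diene runs over four carbons, C6, C7, C9 and C1. C6 is a methylene end, double-bonded to C7; C7 is singly bonded to C9; C9 is double-bonded to C1, and that double bond is drawn trans. C7 also carries a pyridine ring, attached through the ring carbon next to the nitrogen. C9 bears one hydrogen. C1 bears one hydrogen and a methylene group, which leads to an ether oxygen. On the far side of that oxygen, a second methylene group leads to C2. The dienophile is the double bond between C2 and C5: C2 bears one hydrogen and C5 is a bare methylene end. The link between C1 and C2 is therefore three atoms long: methylene, oxygen, methylene.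

Two bonds form, C1-C2 and C6-C5, and no bond is lost outright. C1-C9, C7-C6 and C2-C5 each drop to a single bond. C9-C7 rises to a double bond.

The product has two new rings. One is a six-membered carbocycle through C1, C2, C5, C6, C7 and C9. The other is a five-membered ring holding the ether oxygen, closed by the new C1-C2 bond and sharing that bond with the carbocycle. C7 keeps the pyridine ring and C9 its hydrogen. C5 and C6 are now ring methylene groups, and C1 and C2 are stereocentres, each with one hydrogen.

B3LYP-D3(BJ)/def2-SVP, gas phase, for energies, geometries and harmonic frequencies alike; in this class one molecule passes through the saddle point, and both barriers count from the reactant at its lowest located minimum. Added here is the change in zero-point energy, the energy that a molecule's vibrations keep even at absolute zero. A correction of +0.7 kcal/mol leads from 16.0 kcal/mol in electronic energy to 16.7 kcal/mol with zero-point energy. In the 338 reactions counted for this class the median correction is +0.8 kcal/mol, four in five from +0.4 kcal/mol to +1.1 kcal/mol. A margin of 0.4 kcal/mol around the electronic barrier plus 0.8 kcal/mol took in at least four in five of these reactions: keep it for a further reaction. Here: 16.8 kcal/mol by the sum, 16.7 kcal/mol by the calculation: 0.1 kcal/mol apart, inside the margin.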